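Two bonds have to be made and one broken in `[H]/N=[CH:9]\[N:6](C)O[C:1](C)=[O:7]>>[H]/N=[CH:9]\[O:7][C@@:1]1(C)O[N:6]1C`: N6-C1 and C9-O7 form, and N6-C9 breaks. Steps of two public data sets, computed anew, with the same pattern of forming, breaking and order-changing bonds between the same elements make up its class.

The reactant is an open chain with no ring as drawn. C9 carries one hydrogen, a double bond to an unlabelled nitrogen that bears a hydrogen of its own, and a single bond to N6. Besides C9, N6 holds a methyl group and an unlabelled oxygen atom. That oxygen leads on to C1, the carbon of an acetyl group, which holds a methyl group and a double bond to O7. The reactant thus has an amidine unit at one end and an acetyl group at the other, with the nitrogen-oxygen link between them.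

The reacting atoms are N6, C1, O7 and C9, and at the saddle point they form a ring of four atoms. C1-O7 drops to a single bond. The unlabelled oxygen stands between N6 and C1 in the reactant, and both of its bonds are present in the product as well.

New in the product is a three-membered ring of C1, N6 and that oxygen, an oxaziridine. C1 is now a stereocentre with four single bonds, to the ring oxygen, N6, its methyl group and O7. N6 bears its methyl group and the two ring bonds. O7 now links C1 to C9, and C9 bears O7, its hydrogen and the double bond to the imine nitrogen.

Electronic energies in the gas phase, barriers from the minimum at the reactant end of the path; both levels on geometries from B3LYP-D3(BJ)/def2-SVP. This step's barrier reads 65.8 kcal/mol at M06-2X/def2-TZVP and 65.3 kcal/mol at ωB97M-V/def2-TZVP, a move by -0.5 kcal/mol. That move has a median of -0.6 kcal/mol in its class (96 steps computed alike) and runs from -2.4 kcal/mol to +0.5 kcal/mol in eight of ten: this step lies inside that span. A next step of this class computed alike: its barrier at M06-2X/def2-TZVP plus the class's median, give or take 1.8 kcal/mol, is what to expect at ωB97M-V/def2-TZVP: it held in eight of ten or more of these steps. This step's own sum, 65.2 kcal/mol, misses its barrier at ωB97M-V/def2-TZVP by 0.1 kcal/mol: within the allowance; taken as it is, the barrier at M06-2X/def2-TZVP misses that at ωB97M-V/def2-TZVP by 0.5 kcal/mol; this step is one of the 96 steps counted.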